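Bonds to make and break in `C/[C:7](C1CC1)=[S+:5]\[O-:4].c1coc([C:6]#[CH:2])n1>>C[C@:7]1(C2CC2)[S:5][O:4][C:6](c2ncco2)=[CH:2]1`: C7-C2 and O4-C6 are the two new bonds, and no bond breaks outright. C7-S5 drops to a single bond. C2-C6 is drawn triple in the alkyne and double in the ring on the right.

Left side first. C7 carries a methyl group and a cyclopropyl group and is double-bonded to S5. S5 holds the formal positive charge, and O4, bonded to S5, holds the formal negative charge. In the alkyne, C2 is the terminal carbon with its hydrogen, and C6 carries the oxazole ring. Mind the labels here: C2 is an alkyne carbon and sits outside the oxazole.

Right side. The formal charges are gone, and C7, S5, O4, C6 and C2 make up a five-membered ring in which S5 and O4 are neighbours. C7 is now a stereocentre, bonded to the methyl group, the cyclopropyl group, S5 and C2. C6 holds O4 and the oxazole ring, and C2 keeps its hydrogen.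

The step drawn here, read from left to right, is a 1,3-dipolar cycloaddition of a sulfine (a thiocarbonyl oxide) to an alkyne.

Each new bond joins one end of the unit C7, S5, O4 to one carbon of the alkyne. The two ends differ, carbon at C7 and oxygen at O4, and so do the two alkyne carbons, one with a hydrogen and one with the ring.

Open for now: Where along the path does the transition state lie? How high is it? Do C7-C2 and O4-C6 change together or one after the other? In how many stages does the path run?

Conventions for these notes: the level is B3LYP-D3(BJ)/def2-SVP in the gas phase and the energies are given in electronic energy, unless something else is named; a barrier is counted from the complex of the two partners. For the bonds, by bond order is meant the Wiberg bond order in the IAO basis, by charge the IAO charge.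

The things to watch are the two new contacts, C7 to C2 and O4 to C6, each with its length and its bond order. At 25% of the stretch of the path in which the bonds change the electronic energy at B3LYP-D3(BJ)/def2-SVP in the gas phase is 22.3 kcal/mol above the complex of the two partners, with C7-C2 at 2.22 Å (bond order 0.27), O4-C6 at 2.41 Å (0.14).

Next, the top of the climb. The transition state comes at 34% of the stretch of the path in which the bonds change. Judged by how far the bond changes have come, the transition state is early. The height of the saddle point comes out as a 23.3 kcal/mol barrier in electronic energy above the complex of the two partners at B3LYP-D3(BJ)/def2-SVP in the gas phase. Beside it stands a 29.8 kcal/mol barrier in electronic energy above the complex of the two partners at ωB97M-V/def2-TZVP//B3LYP-D3(BJ)/def2-SVP in the gas phase.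

Now the two new bonds, compared with each other. Which has come further at the saddle point? At the transition state, C7-C2 is further along than O4-C6. And over the whole stretch? Along the path O4-C6 lags behind C7-C2. Where does each one pass the midpoint of its change? C7-C2 reaches half of its change at 39% of the stretch of the path in which the bonds change, and O4-C6 reaches half of its change at 64% of that stretch. And the number of stages? The path runs in one stage.

Last stop: the close of the stretch, with the ring atoms C7, S5, O4, C6 and C2 in view and the same two contacts to read. At 100% of the stretch of the path in which the bonds change the electronic energy at B3LYP-D3(BJ)/def2-SVP in the gas phase is 29.7 kcal/mol below the complex of the two partners, with C7-C2 at 1.56 Å (bond order 0.97), O4-C6 at 1.44 Å (0.98).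

At 100% of that stretch the path is not yet at its end: the energy there lies 21.5 kcal/mol above the minimum at the product end of the path. The step comes with a reaction energy in electronic energy between the minima at the two ends of the path at B3LYP-D3(BJ)/def2-SVP in the gas phase that comes to -51.2 kcal/mol. The def2-SVP basis is too small for the bonds of oxidised sulfur. This step's reaction energy is better taken from ωB97M-V/def2-TZVP, which on the same geometries gives -44.6 kcal/mol.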